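Which groups sit on the reacting atoms of `O=S(=O)(c1ccccc1)[CH:3]=[N+:2]=[N-:6].CS[CH:4]=[CH2:5]>>CS[C@@H:4]1[N:6]=[N:2][C@@H:3](S(=O)(=O)c2ccccc2)[CH2:5]1`? A phenylsulfonyl group is bonded to C3, the carbon end of the diazo unit. A methylthio group is bonded to C4 of the alkene, and the other alkene carbon, C5, is a bare methylene end.

The step drawn here, read from left to right, is a 1,3-dipolar cycloaddition of a diazo compound to an alkene.

Which bonds must change? Two bonds form, C3-C5 and N6-C4. C3-N2 drops to a single bond, and C5-C4 drops to a single bond. The product is a five-membered ring that holds C3, N2, N6, C4 and C5, with N2 and N6 joined by a double bond.

How high should the climb be, and how far down should the step lead? The forecaster reasoned that the sulfonyl group would lower the empty orbital of the dipole and that the sulfur would raise the filled orbital of the alkene. It argued that this pairing should ease the addition. It assumed that the two groups would still cost some entropy. The forecaster reasoned that trading two pi bonds for two sigma bonds in a new ring should make the step strongly exothermic. It also expected the sulfonyl group to stabilize the ring carbon next to it.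

What does the calculation say about the climb? Barriers are counted from the separated molecules; unless something else is named they are given in electronic energy, in the gas phase, at ωB97M-V/def2-TZVP//B3LYP-D3(BJ)/def2-SVP. On that count the step has a barrier of 15.7 kcal/mol in electronic energy above the separated molecules at ωB97M-V/def2-TZVP//B3LYP-D3(BJ)/def2-SVP in the gas phase. The blind forecast of 13.0 kcal/mol for the barrier in electronic energy above the separated molecules at ωB97M-V/def2-TZVP//B3LYP-D3(BJ)/def2-SVP in the gas phase came out 2.7 kcal/mol too low.

What does each further kind of energy give? Zero-point energy is the vibrational energy that a molecule keeps even at its lowest level. With that term included, the step has a barrier of 17.1 kcal/mol in electronic energy with zero-point energy above the separated molecules at ωB97M-V/def2-TZVP//B3LYP-D3(BJ)/def2-SVP in the gas phase. Enthalpy brings a barrier of 16.5 kcal/mol in enthalpy above the separated molecules at ωB97M-V/def2-TZVP//B3LYP-D3(BJ)/def2-SVP in the gas phase. Free energy brings a barrier of 30.2 kcal/mol in free energy (harmonic, 1 atm) above the separated molecules at ωB97M-V/def2-TZVP//B3LYP-D3(BJ)/def2-SVP in the gas phase. Treating the low modes after Grimme gives a barrier of 31.0 kcal/mol in free energy (low modes after Grimme, 1 atm) above the separated molecules at ωB97M-V/def2-TZVP//B3LYP-D3(BJ)/def2-SVP in the gas phase. The standard state comes next: the harmonic count has a barrier of 28.3 kcal/mol in free energy (harmonic, 1 M) above the separated molecules at ωB97M-V/def2-TZVP//B3LYP-D3(BJ)/def2-SVP in the gas phase, and the Grimme count has a barrier of 29.2 kcal/mol in free energy (low modes after Grimme, 1 M) above the separated molecules at ωB97M-V/def2-TZVP//B3LYP-D3(BJ)/def2-SVP in the gas phase.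

From where is the barrier counted? Up to here the zero has been the separated molecules, and the complex that the two partners form offers a second zero. From the complex the step has a barrier of 21.2 kcal/mol in electronic energy above the complex of the two partners at ωB97M-V/def2-TZVP//B3LYP-D3(BJ)/def2-SVP in the gas phase. The free-energy count from that zero has a barrier of 23.7 kcal/mol in free energy (harmonic, 1 atm) above the complex of the two partners at ωB97M-V/def2-TZVP//B3LYP-D3(BJ)/def2-SVP in the gas phase. Counted from the complex of the two partners the barrier in electronic energy at B3LYP-D3(BJ)/def2-SVP in the gas phase is 9.4 kcal/mol higher than counted from the separated molecules. One caution: in a basis of this size each partner borrows the other's basis functions once the two are close, which lowers the complex and the transition state by a few kcal/mol against the separated molecules (basis-set superposition).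

Where does the step lead? The path has a reaction energy in electronic energy between the minima at the two ends of the path at ωB97M-V/def2-TZVP//B3LYP-D3(BJ)/def2-SVP in the gas phase that comes to -35.3 kcal/mol. The step has a reaction energy in electronic energy between the minima at the two ends of the path at B3LYP-D3(BJ)/def2-SVP in the gas phase that comes to -29.2 kcal/mol. The calculation finds a reaction energy in electronic energy between the separate, relaxed molecules of the two sides at ωB97M-V/def2-TZVP//B3LYP-D3(BJ)/def2-SVP in the gas phase that comes to -40.9 kcal/mol. The blind forecast of -33.0 kcal/mol for the reaction energy in electronic energy between the separate, relaxed molecules of the two sides at ωB97M-V/def2-TZVP//B3LYP-D3(BJ)/def2-SVP in the gas phase came out 7.9 kcal/mol too high.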